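`C[C:8](=[O:7])/[CH:4]=[C:2](/c1c(F)c(F)c(F)c(F)c1F)[CH3:5]`

C2 carries a pentafluorophenyl ring and the methyl carbon C5, and C5 holds H5. C2 is double-bonded to C4, which is joined to the carbonyl carbon C8. C8 bears O7 and a second methyl group. The step as drawn is `C[C:8](=[O:7])/[CH:4]=[C:2](/c1c(F)c(F)c(F)c(F)c1F)[CH3:5]>>C/[C:8]([OH:7])=[CH:4]/[C:2](c1c(F)c(F)c(F)c(F)c1F)=[CH2:5]`. As drawn, from left to right, this step is a [1,5] sigmatropic shift of hydrogen from a methyl group, cis to the carbonyl group, to the oxygen of an enone or enal, giving a dienol.

Which bonds change? H5-C5 breaks and H5-O7 forms. C5-C2 rises to a double bond, and C4-C8 rises to a double bond. C2-C4 drops to a single bond, and C8-O7 drops to a single bond.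

What should such a step cost, and how should it run? The forecaster reasoned that the strong carbon-hydrogen bond at the methyl group would have to stretch before the oxygen could compensate, so the barrier should be demanding. The forecaster expected H5-C5 to change before H5-O7, since H5 would have to leave its strong bond before the bond to O7 had developed. The forecaster judged that the dienol would be less stable than the ketone, so the transition state should lie late. The forecaster concluded that the path would run in one stage.

Now to the calculation. Energies are given in electronic energy at B3LYP-D3(BJ)/def2-SVP in the gas phase and a barrier is counted from the minimum at the reactant end of the path, unless something else is named. By bond order is meant the Wiberg bond order in the IAO basis. The atom to watch is H5, with its bonds to C5 and O7. The point at 26% of the stretch of the path in which the bonds change has an electronic energy at B3LYP-D3(BJ)/def2-SVP in the gas phase of 18.0 kcal/mol above the minimum at the reactant end of the path, with 1.55 Å for H5-O7 (bond order 0.14), 1.14 Å for H5-C5 (0.76).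

Where does the transition state lie? The transition state is reached at 44% of the stretch of the path in which the bonds change. The blind forecast that the transition state would be late does not hold: early or late is judged here by the bond orders: on average the two forming and breaking bonds have come 54% of their way at the transition state (early under 40%, late over 60%), which makes it central; the place on the way, in per cent of the stretch, is a second measure.

How high is the barrier? In the calculation, the climb comes out as a barrier of 30.5 kcal/mol above the minimum at the reactant end of the path, in electronic energy at ωB97M-V/def2-TZVP//B3LYP-D3(BJ)/def2-SVP in the gas phase. The path itself has a barrier of 27.2 kcal/mol above the minimum at the reactant end of the path, in electronic energy at B3LYP-D3(BJ)/def2-SVP in the gas phase. The blind forecast of 42.0 kcal/mol for the barrier in electronic energy above the minimum at the reactant end of the path at B3LYP-D3(BJ)/def2-SVP in the gas phase proved 14.8 kcal/mol too high.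

How many stages does the path have? The blind forecast that the path would run in one stage holds: the path has a single stage.

Do H5-C5 and H5-O7 change together or one after the other? H5-C5 reaches half of its change at 41% of the stretch of the path in which the bonds change, and H5-O7 reaches half of its change at 43% of that stretch. The blind forecast that H5-C5 would change before H5-O7 along the path stays open: the calculation does not settle it.

What lies beyond the saddle point? There, H5-O7 and H5-C5 are again the bonds to read. The point at 50% of the stretch of the path in which the bonds change has an electronic energy at B3LYP-D3(BJ)/def2-SVP in the gas phase of 25.9 kcal/mol above the minimum at the reactant end of the path, with 1.14 Å for H5-O7 (bond order 0.54), 1.49 Å for H5-C5 (0.31). The point at 50% of that stretch is not the path's end: its energy stands 15.3 kcal/mol above the minimum at the product end of the path. The calculation gives a reaction energy that comes to 10.6 kcal/mol between the minima at the two ends of the path, in electronic energy at B3LYP-D3(BJ)/def2-SVP in the gas phase.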